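A student asks: in `CC[C:8]1=[CH:6][CH2:9][S:1](=O)(=O)[CH2:3]1>>CC[C:8]([CH:6]=[CH2:9])=[CH2:3].O=[S:1]=O`, how high is the barrier, and how far does that figure shift with what surrounds the reacting atoms?

Start with the bonds. C9-S1 breaks and C3-S1 breaks. Those are the two bonds lost outright, and both of them end at the same atom, S1. Nothing new has to be joined between atoms that stand apart in the reactant: what has to be made is made out of links already present. C9-C6 rises to a double bond, C8-C3 rises to a double bond, and C6-C8 drops to a single bond.

Now read the reactant `CC[C:8]1=[CH:6][CH2:9][S:1](=O)(=O)[CH2:3]1` atom by atom. It is a five-membered ring: S1, then C3, C8, C6, C9, and back to S1. S1 carries two oxygens, each drawn with a double bond, and its two ring neighbours are C3 and C9, both methylene carbons. C8 carries the ethyl group, C6 carries one hydrogen, and the one carbon-carbon double bond of the ring is drawn between these two atoms.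

The two sides of the ring are different as drawn: C3 is bonded to the carbon with the ethyl group, C9 to the carbon with the hydrogen. So C3-S1 and C9-S1 are two distinct bonds, even though each links a methylene carbon to the same sulfur.

Lifting S1 out of the ring with its two oxygens leaves sulfur dioxide, `O=S=O`, and an open chain of four carbons, C3, C8, C6 and C9, with the ethyl group still on C8. That chain is the diene `[CH2:9]=[CH:6][C:8](=[CH2:3])CC`: its double bonds stand at the two ends, between C3 and C8 and between C6 and C9, with a single bond between C8 and C6 in the middle. All these bond changes belong to this one step, with one saddle point between the ring and the two products. How high is that saddle point?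

Energies are electronic, at B3LYP-D3(BJ)/def2-SVP; the barrier is counted from the minimum at the reactant end of the path; each number in a solvent rests on single points at the gas-phase geometries and is set against the gas phase; 0.5 kcal/mol or less counts as about the same.

The calculation finds a barrier of 19.4 kcal/mol in the gas phase.

S1 keeps both of its oxygens through the step.

In the conductor-like model acetonitrile raises the barrier by 1.5 kcal/mol and toluene raises it by 0.9 kcal/mol.

The ethyl group stays on C8 through the step.

In SMD acetonitrile raises the barrier by 1.6 kcal/mol and toluene raises it by 1.0 kcal/mol.

The conductor-like model and SMD lie within 0.5 kcal/mol of each other in the barrier, for each solvent.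

C6 keeps its hydrogen through the step.

By charge is meant the IAO charge.

The labelled atoms are S1, C3, C6, C8 and C9 of the ring as drawn, and at them C9-S1 breaks, C3-S1 breaks, C9-C6 rises to a double bond, C8-C3 rises to a double bond, and C6-C8 drops to a single bond.

The labelled atoms bear 0.64 e less charge, whatever its sign, at the transition state than at the reactant end of the path.

Take 100 steps computed alike whose labelled atoms bear over 0.10 e less charge, signs aside, at the transition state: acetonitrile in the conductor-like model lowers the barrier in 31 of them, leaves it about the same in 38 and raises it in 31; this step is among the 31 with the higher barrier; in SMD acetonitrile raises this step's barrier. B3LYP-D3(BJ)/def2-SVP puts this step's gas-phase barrier too low: on the same geometries ωB97M-V/def2-TZVP gives 34.4 kcal/mol.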